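What happens to the atoms in this step: `[CH:4]#[N+:2][CH2-:9].CC(C)/[CH:6]=[CH:5]/[N+](=O)[O-]>>CC(C)[C@H:6]1[CH:4]=[N:2][CH2:9][C@@H:5]1[N+](=O)[O-]`?

Begin with the groups at the reacting atoms. The first molecule on the left is a chain of three heavy atoms: C4 carries one hydrogen and a triple bond to N2, which has the formal positive charge, and N2 is bonded to C9, a methylene end with the formal negative charge. The second molecule is an alkene with its double bond between C6 and C5: C6 bears an isopropyl group and one hydrogen, C5 bears a nitro group and one hydrogen, and the two groups are drawn trans across the double bond. The step drawn here, read from left to right, is a 1,3-dipolar cycloaddition of a nitrile ylide to an alkene.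

On the right stands a single molecule, a five-membered ring of four carbons and one nitrogen. Two bonds are new: C4-C6 forms between the hydrogen-bearing end of the ylide and the carbon with the isopropyl group, and C9-C5 forms between the methylene end and the carbon with the nitro group. C6-C5 drops to a single bond. The carbon-nitrogen triple bond has become a double bond, and neither N2 nor C9 carries a formal charge in the ring. C5 and C6 are each drawn with a defined configuration.

The energies are electronic, in the gas phase; by reaction energy is meant the difference between the separate, relaxed molecules of the two sides; one set of geometries, optimised at B3LYP-D3(BJ)/def2-SVP, serves both levels. From B3LYP/def2-SVP to B3LYP-D3(BJ)/def2-SVP this step's reaction energy goes from -63.1 kcal/mol to -70.8 kcal/mol; that is a shift of -7.7 kcal/mol. Among the 262 steps counted for this class, the same change of level shifts the reaction energy by -7.4 kcal/mol in the median, by -9.0 kcal/mol to -6.1 kcal/mol in eight of ten; among those counted, this step lies inside that span. Given a further step of the class, the class's rule gives its reaction energy at B3LYP-D3(BJ)/def2-SVP as the one at B3LYP/def2-SVP less 7.4 kcal/mol, give or take 1.6 kcal/mol, as far as that span reaches from the median; such a margin covers the move from one level to the other and says nothing of the error left at the second. On this step: -63.1 kcal/mol less 7.4 kcal/mol gives -70.5 kcal/mol, against -70.8 kcal/mol at B3LYP-D3(BJ)/def2-SVP; the difference, 0.3 kcal/mol, is inside the margin.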